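I start from the step as drawn, `CC[C:1](C(=O)OC)=[N+:4]=[N-:5].FC(F)[C:8]#[CH:2]>>CC[C@@:1]1(C(=O)OC)[N:4]=[N:5][CH:2]=[C:8]1C(F)F`, and from the bonds it demands. C1-C8 has to form. N5-C2 has to form. Nothing breaks outright. C1-N4 drops to a single bond. C8-C2 is drawn triple on the left and double on the right.

The step drawn here, read from left to right, is a 1,3-dipolar cycloaddition of a diazo compound to an alkyne.

Now I read the two molecules one at a time. In `CC[C:1](=[N+:4]=[N-:5])C(=O)OC` the chain of C1, N4 and N5 is the diazo unit. C1 also carries an ethyl group and the methyl ester group. N4 has the formal plus charge and N5 the formal minus charge. In `[CH:2]#[C:8]C(F)F` the triple bond joins C8 and C2. C8 carries the difluoromethyl group. C2 carries one hydrogen.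

Next I connect them. Each end of the diazo unit has to bond to one carbon of the alkyne: C1 to C8, and N5 to C2. The ring in `CC[C@@:1]1(C(=O)OC)[N:4]=[N:5][CH:2]=[C:8]1C(F)F` holds five atoms, in the order C1, N4, N5, C2, C8. It keeps a double bond between N4 and N5 and another between C2 and C8. C1 ends up with four different neighbours: the ethyl group, the ester group, N4 and C8. I commit to that ring and move on to the path.

I fix my terms now. The setting, unless another is named: electronic energy, B3LYP-D3(BJ)/def2-SVP, the gas phase, with a barrier measured from the complex of the two partners. Bond orders are Wiberg bond orders in the IAO basis.

I watch C1 and C8, and N5 and C2, the two pairs that must bond. At 2% of the stretch of the path in which the bonds change, the electronic energy at B3LYP-D3(BJ)/def2-SVP in the gas phase is 10.1 kcal/mol above the complex of the two partners, with C1-C8 at 2.65 Å (bond order 0.05), N5-C2 at 2.58 Å (0.06).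

How high is the barrier? A barrier of 18.2 kcal/mol above the complex of the two partners, in electronic energy at B3LYP-D3(BJ)/def2-SVP in the gas phase comes out of the calculation. Right beside it stands a barrier of 20.2 kcal/mol above the complex of the two partners, in electronic energy at ωB97M-V/def2-TZVP//B3LYP-D3(BJ)/def2-SVP in the gas phase.

Where does the transition state lie? The transition state lies at 37% of the stretch of the path in which the bonds change. There I read C1-C8 and N5-C2 once more. At 37% of the stretch of the path in which the bonds change, the electronic energy at B3LYP-D3(BJ)/def2-SVP in the gas phase is 18.2 kcal/mol above the complex of the two partners, with C1-C8 at 2.28 Å (bond order 0.28), N5-C2 at 2.20 Å (0.31).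

At 37% of that stretch the path is not yet at its end: the energy there lies 59.8 kcal/mol above the minimum at the product end of the path. The calculation gives a -41.6 kcal/mol reaction energy between the minima at the two ends of the path, in electronic energy at B3LYP-D3(BJ)/def2-SVP in the gas phase.

Do C1-C8 and N5-C2 change together or one after the other? Along the path C1-C8 and N5-C2 change together. C1-C8 has made half of its change by 53% of the stretch of the path in which the bonds change, and N5-C2 has made half of its change by 54% of that stretch. The path runs in one stage.

Is the transition state early or late? Early or late is judged here by the bond orders: on average the two forming bonds have come 28% of their way at the transition state (early under 40%, late over 60%), which makes it early; the place on the way, in per cent of the stretch, is a second measure.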